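`C/[CH:9]=[CH:3]/[CH:4]=[CH2:5].c1cncc(C[CH:1]=[O:8])c1`

The ring in which the bonds change holds six atoms at the saddle point, C1, O8, C9, C3, C4 and C5, and they come from the two molecules of `C/[CH:9]=[CH:3]/[CH:4]=[CH2:5].c1cncc(C[CH:1]=[O:8])c1>>C[C@H:9]1[CH:3]=[CH:4][CH2:5][C@@H:1](Cc2cccnc2)[O:8]1`. The step drawn here, read from left to right, is a hetero-Diels-Alder reaction of a diene with a heterodienophile.

What has to change on the way from left to right? Read off the drawing, the diene runs C9, C3, C4, C5, with a methyl group on C9 and a methylene end at C5. The aldehyde offers C1 and O8, and C1 carries a methylene link to the pyridine ring. The new bond C5-C1 forms between the methylene end and the aldehyde carbon. The new bond C9-O8 forms at the other end of the diene. C4-C3 rises to a double bond. C5-C4 drops to a single bond. C3-C9 drops to a single bond. C1-O8 drops to a single bond. The saddle point between the two sides has the endo shape.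

Where were these structures found? The saddle point and the minima on both sides were optimised at B3LYP-D3(BJ)/def2-SVP, and every other level named below is a single point on those geometries. That leaves two open questions: how high is the barrier at each level, and how far do the numbers stand apart from level to level?

The level is B3LYP-D3(BJ)/def2-SVP in the gas phase, the energies are given in electronic energy and a barrier is counted from the separated molecules, unless something else is named. In the calculation, the optimised saddle point stands at a barrier that comes to 13.8 kcal/mol above the separated molecules, in electronic energy at B3LYP-D3(BJ)/def2-SVP in the gas phase.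

What do the single points give for this saddle point? Three levels remain, taken in the order that their names suggest. The first has a barrier that comes to 18.1 kcal/mol above the separated molecules, in electronic energy at B3LYP-D3(BJ)/def2-TZVP//B3LYP-D3(BJ)/def2-SVP in the gas phase. The second has a barrier that comes to 15.3 kcal/mol above the separated molecules, in electronic energy at PBE0-D3(BJ)/def2-TZVP//B3LYP-D3(BJ)/def2-SVP in the gas phase. The third has a barrier that comes to 20.7 kcal/mol above the separated molecules, in electronic energy at ωB97X-D/def2-TZVP//B3LYP-D3(BJ)/def2-SVP in the gas phase.

And the two sides of the step, with the saddle point left aside? Now the reaction energies, with the level of the optimisation at the head of the series. The series opens with a reaction energy that comes to -28.8 kcal/mol between the separate, relaxed molecules of the two sides, in electronic energy at B3LYP-D3(BJ)/def2-SVP in the gas phase. Next comes a reaction energy that comes to -22.1 kcal/mol between the separate, relaxed molecules of the two sides, in electronic energy at B3LYP-D3(BJ)/def2-TZVP//B3LYP-D3(BJ)/def2-SVP in the gas phase. Then stands a reaction energy that comes to -32.1 kcal/mol between the separate, relaxed molecules of the two sides, in electronic energy at PBE0-D3(BJ)/def2-TZVP//B3LYP-D3(BJ)/def2-SVP in the gas phase. It closes with a reaction energy that comes to -28.5 kcal/mol between the separate, relaxed molecules of the two sides, in electronic energy at ωB97X-D/def2-TZVP//B3LYP-D3(BJ)/def2-SVP in the gas phase.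

How far does each single-point barrier lie from the barrier at the level of the optimisation? The three levels come once more in the same order. For the first, with B3LYP-D3(BJ)/def2-SVP as the reference, B3LYP-D3(BJ)/def2-TZVP//B3LYP-D3(BJ)/def2-SVP gives a barrier, counted from the separated molecules, that is 4.3 kcal/mol higher, in electronic energy in the gas phase. For the second, with B3LYP-D3(BJ)/def2-SVP as the reference, PBE0-D3(BJ)/def2-TZVP//B3LYP-D3(BJ)/def2-SVP gives a barrier, counted from the separated molecules, that is 1.5 kcal/mol higher, in electronic energy in the gas phase. For the third, with B3LYP-D3(BJ)/def2-SVP as the reference, ωB97X-D/def2-TZVP//B3LYP-D3(BJ)/def2-SVP gives a barrier, counted from the separated molecules, that is 6.9 kcal/mol higher, in electronic energy in the gas phase.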